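Do the two new carbon-carbon bonds of this ring close in one movement, or does one of them run ahead of the other? The step as drawn is `c1coc(/[CH:2]=[CH:6]/[CH:3]=[CH2:9])c1.CNC(=O)[CH:8]=[CH2:1]>>CNC(=O)[C@@H:8]1[CH2:9][CH:3]=[CH:6][C@@H:2](c2ccco2)[CH2:1]1`. As drawn, from left to right, this step is a Diels-Alder reaction. Here partner A is `[CH2:9]=[CH:3]/[CH:6]=[CH:2]/c1ccco1`, which bears C2, C3, C6 and C9, and partner B is `[CH2:1]=[CH:8]C(=O)NC`, which bears C1 and C8. Reading the structures, C9-C8 and C2-C1 form and close a six-membered ring, C9-C3, C6-C2 and C8-C1 drop to single bonds, and C3-C6 rises to a double bond. The furan ring stands on C2 and the methylcarbamoyl group on C8, so each new bond joins one substituted carbon to one methylene end. Both the furan ring and the amide group pass into the product with their connections as drawn. Do the two new bonds differ at the transition state, and where between reactant and product does that structure lie?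

The transition state has the exo shape and shows a single imaginary frequency of 494i cm-1. In the optimised structure the forming bonds measure 2.25 Å for C9-C8 and 2.19 Å for C2-C1 at the transition state. Here bond orders are Wiberg bond orders in the IAO basis and charges are IAO charges, at B3LYP-D3(BJ)/def2-SVP. How far has each bond come? In the calculation, the bond order of C9-C8 at the transition state, 0.36, and that of C2-C1, 0.38, are about the same. The carbon skeleton around them shows a bond order of 1.46 for C8-C1 at the transition state and a bond order of 1.42 for C3-C6. As for position, on average the two forming bonds stand at 37% of their change in bond order. The transition state is early. Along the path C2-C1 and C9-C8 change together, and the path runs in one stage.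

Which partner gives electrons? Among the frontier orbitals, the gap from the HOMO of partner A to the LUMO of partner B at B3LYP-D3(BJ)/def2-SVP, 4.5 eV, is smaller than the gap from the HOMO of partner B to the LUMO of partner A at B3LYP-D3(BJ)/def2-SVP, 5.3 eV. In the optimised structure, partner A has given up 0.05 e of charge at the transition state, and partner B has taken up 0.05 e of charge at the transition state.

How high is the climb from the separated molecules, and where does the step end? For what comes next, energies are given in electronic energy at ωB97M-V/def2-TZVP//B3LYP-D3(BJ)/def2-SVP in the gas phase and a barrier is counted from the separated molecules, unless something else is named. The calculation gives a 17.7 kcal/mol barrier at ωB97M-V/def2-TZVP//B3LYP-D3(BJ)/def2-SVP in the gas phase, in electronic energy, above the separated molecules. What does it cost to bend each partner into its transition-state shape? On that question, the electronic distortion energy of partner B at B3LYP-D3(BJ)/def2-SVP in the gas phase, 10.1 kcal/mol, is smaller than that of partner A, 19.8 kcal/mol. In the decomposition of the barrier, the 19.8 kcal/mol of electronic energy to distort partner A, the 10.1 kcal/mol of electronic energy to distort partner B and the electronic interaction energy of -17.5 kcal/mol between them add up to the barrier of 12.4 kcal/mol in electronic energy above the separated molecules at B3LYP-D3(BJ)/def2-SVP in the gas phase. Past the saddle point, the step ends with a -43.7 kcal/mol reaction energy at ωB97M-V/def2-TZVP//B3LYP-D3(BJ)/def2-SVP in the gas phase, in electronic energy, between the separate, relaxed molecules of the two sides.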